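Exam question: in the step `N[CH2:8]CC[CH:7]=[O:2]>>N[CH:8]1CC[CH:7]1[OH:2]`, which bonds change, between which atoms, and what sits at those atoms?

The bonds change in a ring of four reacting atoms at the saddle point, made up of C8, C7, O2 and H8. The steps of one class all share one pattern of changing bonds between the same elements; in this step a carbon-carbon bond forms, a hydrogen-oxygen bond forms, a carbon-hydrogen bond breaks and a carbon-oxygen double bond becomes a single bond; the members are steps that start from one molecule, taken from two public data sets and computed anew. In the steps of one class the same bonds change and the same ones share an atom; the members have at most 10 non-hydrogen atoms.

The reactant is an open-chain amino aldehyde, and its two ends carry the reacting carbons. C7 is the aldehyde carbon: it holds O2 by a double bond and bears one hydrogen atom besides the chain. O2 is bonded to C7 alone. C8 is the carbon at the opposite end of the chain, and it bears the amino group, H8 and one further hydrogen atom. Two methylene groups stand between C8 and C7. In the step, C8-H8 breaks and O2-H8 forms, which puts H8 on O2. C8-C7 forms between the two chain ends, and C7-O2 drops to a single bond. The product is a cyclobutane: the new C8-C7 bond closes a ring of four carbon atoms with the two methylene groups. C7 now bears a hydroxyl group and C8 the amino group, each with one hydrogen atom, on neighbouring ring carbons.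

The two barriers told here count from the minimum at the reactant end of the path; in this class one molecule passes through the saddle point; all at B3LYP-D3(BJ)/def2-SVP in the gas phase, the geometries and harmonic frequencies too. Zero-point energy is what a molecule's vibrations keep at absolute zero; a barrier takes in its change from starting point to saddle point. In electronic energy the barrier is 87.2 kcal/mol, with zero-point energy 83.7 kcal/mol: this step's correction comes to -3.5 kcal/mol. Among 96 steps of this class the correction runs from -4.5 kcal/mol to -2.6 kcal/mol in four cases of five, with -3.5 kcal/mol as its median; the step told here lies inside that range. A margin of 1.0 kcal/mol around the electronic barrier less 3.5 kcal/mol took in at least four in five of these steps: keep it for a further step. Checked on this step itself: 83.7 kcal/mol from the rule, 83.7 kcal/mol from the calculation, a distance of 0.0 kcal/mol, inside the margin.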